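In the amine borane `[BH3-:5][NH2+:9]c1cccc(F)c1`, N9 bears a phenyl ring with a fluorine in the meta position, and it also bears two hydrogens, one of them H9. B5 sits on N9 and carries three hydrogens, one of them H5. In the imine `C/[CH:1]=[N:2]/C`, C1 bears a methyl group and N2 bears another. The step as drawn is `Fc1cccc([NH2+:9][BH3-:5])c1.C/[CH:1]=[N:2]/C>>Fc1cccc([NH:9][BH2:5])c1.C[CH2:1][NH:2]C`. The step drawn here, read from left to right, is a transfer of two hydrogens from an amine borane to an imine. The bonds B5-H5 and H9-N9 break, H5-C1 and H9-N2 form, and C1-N2 drops to a single bond.

From the structures one would expect H5 to leave as a hydride for the electrophilic C1 and H9 to leave as a proton for the basic N2, in a single cyclic transition state with no ionic intermediate. The forecaster reasoned that the fluorine should ease the release of the proton. The forecaster judged that a simple imine should allow an easy cyclic approach. A polar double bond should also need less activation than a nonpolar alkene. Saturating the carbon-nitrogen double bond should be strongly downhill. The forecaster thought that the loss of hydrogen from the amine borane would cost little, since the boron-nitrogen bond would gain double-bond character and the aryl ring would stabilize the product. The step as a whole should be clearly exothermic.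

The height of the barrier is the opening question. What follows is electronic energy at ωB97M-V/def2-TZVP on geometries from B3LYP-D3(BJ)/def2-SVP in the gas phase wherever nothing else is named, with each barrier counted from the separated molecules. In the calculation the climb to the saddle point comes out as an 8.5 kcal/mol barrier in electronic energy above the separated molecules at ωB97M-V/def2-TZVP//B3LYP-D3(BJ)/def2-SVP in the gas phase. On the height of this saddle point, the blind forecast of 22.0 kcal/mol for the barrier in electronic energy above the separated molecules at ωB97M-V/def2-TZVP//B3LYP-D3(BJ)/def2-SVP in the gas phase came out 13.5 kcal/mol too high. Next comes an 8.0 kcal/mol barrier in electronic energy with zero-point energy above the separated molecules at ωB97M-V/def2-TZVP//B3LYP-D3(BJ)/def2-SVP in the gas phase. The enthalpy of activation is the heat content of the saddle point minus that of the reactants, with zero-point and thermal energy included at constant pressure. On that scale stands a 7.5 kcal/mol barrier in enthalpy above the separated molecules at ωB97M-V/def2-TZVP//B3LYP-D3(BJ)/def2-SVP in the gas phase. Free energy then gives a 20.9 kcal/mol barrier in free energy (harmonic, 1 atm) above the separated molecules at ωB97M-V/def2-TZVP//B3LYP-D3(BJ)/def2-SVP in the gas phase. The low modes after Grimme bring a 21.4 kcal/mol barrier in free energy (low modes after Grimme, 1 atm) above the separated molecules at ωB97M-V/def2-TZVP//B3LYP-D3(BJ)/def2-SVP in the gas phase. The change of standard state brings a 19.0 kcal/mol barrier in free energy (harmonic, 1 M) above the separated molecules at ωB97M-V/def2-TZVP//B3LYP-D3(BJ)/def2-SVP in the gas phase and a 19.5 kcal/mol barrier in free energy (low modes after Grimme, 1 M) above the separated molecules at ωB97M-V/def2-TZVP//B3LYP-D3(BJ)/def2-SVP in the gas phase.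

The complex of the two partners is the other starting point. From this complex the climb comes out as a 20.3 kcal/mol barrier in electronic energy above the complex of the two partners at ωB97M-V/def2-TZVP//B3LYP-D3(BJ)/def2-SVP in the gas phase. The free-energy counterpart comes to a 20.1 kcal/mol barrier in free energy (low modes after Grimme, 1 M) above the complex of the two partners at ωB97M-V/def2-TZVP//B3LYP-D3(BJ)/def2-SVP in the gas phase. Counted from the complex of the two partners the barrier in electronic energy at B3LYP-D3(BJ)/def2-SVP in the gas phase is 16.2 kcal/mol higher than counted from the separated molecules. The depth of the complex is no sharp number here: in a double-zeta basis close partners borrow each other's basis functions, and that lowers both the complex and the transition state by a few kcal/mol against the separated molecules.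

The path ends with a -24.1 kcal/mol reaction energy in electronic energy between the minima at the two ends of the path at ωB97M-V/def2-TZVP//B3LYP-D3(BJ)/def2-SVP in the gas phase. The calculation also holds a -22.8 kcal/mol reaction energy in electronic energy between the minima at the two ends of the path at B3LYP-D3(BJ)/def2-SVP in the gas phase. The two sides show a -29.9 kcal/mol reaction energy in electronic energy between the separate, relaxed molecules of the two sides at ωB97M-V/def2-TZVP//B3LYP-D3(BJ)/def2-SVP in the gas phase. The blind forecast of -20.0 kcal/mol for the reaction energy in electronic energy between the separate, relaxed molecules of the two sides at ωB97M-V/def2-TZVP//B3LYP-D3(BJ)/def2-SVP in the gas phase came out 9.9 kcal/mol too high.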